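`O=[N+]([O-])c1ccc([C:9]#[N+:1][O-:5])cc1.C[C:3]#[C:8]Br`

Five atoms make up the ring in which the bonds change: C9, N1 and O5 from one reactant, C3 and C8 from the other. The whole reaction, with these atoms labelled, is `O=[N+]([O-])c1ccc([C:9]#[N+:1][O-:5])cc1.C[C:3]#[C:8]Br>>C[c:3]1[o:5][n:1][c:9](-c2ccc([N+](=O)[O-])cc2)[c:8]1Br`. As drawn, from left to right, this step is a 1,3-dipolar cycloaddition of a nitrile oxide to an alkyne.

In `O=[N+]([O-])c1ccc([C:9]#[N+:1][O-:5])cc1` the atoms C9, N1 and O5 form an unbranched chain. C9 is bonded to a benzene ring, which carries a nitro group at the para position, and a triple bond joins C9 to N1. N1 bears a formal positive charge and is bonded to O5, which bears a formal negative charge. In `C[C:3]#[C:8]Br` a triple bond joins C3 and C8; C3 carries a methyl group and C8 a bromine atom.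

The drawn product `C[c:3]1[o:5][n:1][c:9](-c2ccc([N+](=O)[O-])cc2)[c:8]1Br` holds a five-membered ring. Going round it, the atoms stand in the order C3, O5, N1, C9, C8. Comparing the two sides of the reaction, two bonds form, C9-C8 and O5-C3. Each end of the chain from the first reactant thus meets one carbon of the second: C9 meets C8, and O5 meets C3. C9 keeps its benzene ring, C8 its bromine atom and C3 its methyl group. C9-N1 and C8-C3, both drawn as triple bonds in the reactants, are ring bonds in the drawn product.

The structures alone leave three things open, and each needs the calculation. Unless something else is named, barriers are counted from the complex of the two partners and given in electronic energy, in the gas phase, at B3LYP-D3(BJ)/def2-SVP. The path has a single stage.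

How high is the barrier between the two ends of this path? The calculation gives a 19.4 kcal/mol barrier at B3LYP-D3(BJ)/def2-SVP in the gas phase, in electronic energy, above the complex of the two partners. A second set of energies gives a 21.3 kcal/mol barrier at ωB97M-V/def2-TZVP//B3LYP-D3(BJ)/def2-SVP in the gas phase, in electronic energy, above the complex of the two partners.

Where on the path does the transition state lie? The transition state lies at 23% of the stretch of the path in which the bonds change.

By bond order is meant the Wiberg bond order in the IAO basis, by charge the IAO charge. How far have the two forming bonds come at that point? At the transition state the two forming bonds stand, on average, at 18% of their change in bond order; under 40% counts as early and over 60% as late, so it is early; the per cent of the stretch measures something else, the place on the way.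

At the transition state the atoms to look at are C9 and C8 at one end of the chain, and O5 and C3 at the other. 23% into the stretch of the path in which the bonds change, the electronic energy at B3LYP-D3(BJ)/def2-SVP in the gas phase stands at 19.4 kcal/mol above the complex of the two partners; C9-C8 is 2.29 Å long (bond order 0.24), O5-C3 is 2.32 Å long (0.19).

Along the path, the same two pairs of atoms, C9 with C8 and O5 with C3, are those to read once more. 75% into that stretch the energy stands at -26.7 kcal/mol; C9-C8 is 1.63 Å long (bond order 0.99), O5-C3 is 1.79 Å long (0.77). The point at 75% of that stretch is not the path's end: its energy stands 49.5 kcal/mol above the minimum at the product end of the path. The step has a reaction energy of -76.2 kcal/mol at B3LYP-D3(BJ)/def2-SVP in the gas phase, in electronic energy, between the minima at the two ends of the path.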